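`C[O:9][CH2:2]C[CH:1](N)O`

Four atoms make up the ring in which the bonds change at the saddle point, going round C1, C2, O9 and H1, in `C[O:9][CH2:2]C[CH:1](N)O>>N[C:1]1(O)C[CH2:2]1.C[OH:9]`. A carbon-carbon bond forms, a hydrogen-oxygen bond forms, a carbon-hydrogen bond breaks and a carbon-oxygen bond breaks: this step and the other members of its class, steps that start from one molecule, taken from two public data sets and computed anew, share this pattern of bonds. Membership goes by the changing bonds and by which of them share an atom, not by what else the molecule bears; the largest member has 10 non-hydrogen atoms.

Reactant first: `C[O:9][CH2:2]C[CH:1](N)O` is a single neutral molecule built on a three-carbon chain. C1 stands at one end of that chain and carries an amino group, a hydroxyl group and H1, its lone hydrogen. C2 stands at the other end: a methylene carbon with two hydrogens and the methoxy group, attached through O9. The other neighbour of O9 is the methyl carbon. C1 and C2 are joined through one unlabelled methylene group, the middle carbon of the chain.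

Now the changes, bond by bond. C1-H1 breaks, and O9-H1 forms as the new bond to that hydrogen. C2-O9 breaks, which detaches the methoxy oxygen from the chain. C1-C2 forms across the chain, with the unlabelled methylene group between its two ends.

Two neutral products come out. The new ring in `N[C:1]1(O)C[CH2:2]1` is a three-membered carbon ring, closed by C1-C2; C1 now bears the amino and hydroxyl groups on a ring carbon, and C2 is a ring methylene. The other product is methanol, `C[OH:9]`, in which O9 bears the methyl group and the former H1.

In this class one molecule passes through the saddle point; level, geometries and harmonic frequencies: B3LYP-D3(BJ)/def2-SVP; an ideal gas, 298.15 K, 1 atm; barriers count from the minimum at the reactant end of the path. From electronic to Gibbs free energy a barrier adds three changes: zero-point energy, thermal enthalpy, and entropy times minus the temperature. In free energy the barrier of this step reads 91.7 kcal/mol, in electronic energy 99.8 kcal/mol: they differ by the correction, -8.1 kcal/mol. One molecule keeps its translation and nearly all its rotation: the entropy term alone comes to -1.5 kcal/mol. 34 steps counted for the class: a median correction of -4.8 kcal/mol, four in five between -6.7 kcal/mol and -3.3 kcal/mol; this step's correction lies under that range. For a further step of the class: its electronic barrier less 4.8 kcal/mol, margin 1.9 kcal/mol: enough in at least four of five counted steps. Checked on this step itself: 95.0 kcal/mol from the rule, 91.7 kcal/mol from the calculation, a distance of 3.3 kcal/mol, outside the margin.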